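Look at the two reactants as drawn, `OCNN=[C:5]=[NH:7]` and `[CH4:8]`. C5 is the middle carbon of a cumulated unit, doubly bonded to a nitrogen on each side. One of these is N7, the terminal nitrogen, which bears one hydrogen. The other nitrogen is bonded to an amino nitrogen that bears a hydroxymethyl group. The partner is methane, and C8 has nothing on it but hydrogens, H8 among them.

What has to happen to give `OCN/N=[C:5](/[NH2:7])[CH3:8]`? Compare the drawings. C8-C5 forms, N7-H8 forms, and C8-H8 breaks. C5-N7, drawn double in the reactant, drops to a single bond in the product. The four reacting atoms C8, H8, N7 and C5 make a ring of four at the saddle point.

What would you guess from the structures alone? A forecaster who saw only the drawings reasoned that C5 should attract the methyl carbon while N7 should take up H8 as a proton. The forecaster argued that methane should be a poor partner, since its bond to hydrogen was thought to be strong and unpolarised. It reasoned that breaking such a bond within a ring of four atoms should be costly, so it expected a very high barrier. On geometry, the forecaster thought that hydrogen should shift more readily than carbon. It expected the new bond from nitrogen to hydrogen to be the more developed of the two forming bonds, and it expected the carbon-carbon contact to be still long.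

Now the saddle point itself. How long are the three bonds there? The calculation gives lengths of 1.92 Å for C8-C5 and 1.35 Å for N7-H8 and 1.36 Å for C8-H8 at the transition state. On the carbon-carbon contact: the forecast of 2.15 Å for C8-C5 was 0.23 Å too long. On the bond from nitrogen to hydrogen: the forecast of 1.38 Å for N7-H8 was 0.03 Å too long, which counts as a hit.

Lengths of different kinds of bond are awkward to set side by side, and you need another scale for how far each has changed. A word on terms: by bond order is meant the Wiberg bond order in the IAO basis, by charge the IAO charge, at B3LYP-D3(BJ)/def2-SVP on the data set's geometries. On that scale C8-C5 has made 46% of its change in bond order at the transition state, and N7-H8 has made 39% of its change in bond order. For the breaking bond, C8-H8 has made 63% of its change in bond order. On the two forming bonds: the blind forecast that N7-H8 would be further along than C8-C5 at the transition state has the numbers leaning against it: they put C8-C5 ahead, though not by enough on every measure for a firm call. And the bond within the cumulated unit? The calculation gives a C5-N7 bond order of 1.53 at the transition state.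

Where are the charges in the ring? The calculation finds C8 with a charge of -0.60 e and H8 with a charge of 0.31 e. On the other side of the ring it finds N7 with a charge of -0.54 e and C5 with a charge of 0.34 e.

Which side does the saddle point look like? Averaged over the ring, the three forming and breaking bonds have made 49% of their change in bond order on average, and the transition state is central.

Only now do we ask about energy. The convention comes before any value: the level is B3LYP-D3/TZVP in the gas phase and the energies are given in electronic energy, unless something else is named; a barrier is counted from the separate reactants, each as the data set optimised it on its own. Bond orders and charges are ours, at B3LYP-D3(BJ)/def2-SVP on the geometries of the RGD1 data set; the energies are that set's own, at B3LYP-D3/TZVP; the set assigned the saddle point to this reaction with a trained classifier, and it reports no path followed from it at a DFT level. How high is the climb? The calculation gives a barrier of 74.5 kcal/mol in electronic energy at B3LYP-D3/TZVP in the gas phase (above the separate reactants, each as the data set optimised it on its own). On the barrier: the blind forecast of 52.0 kcal/mol for the barrier in electronic energy at B3LYP-D3/TZVP in the gas phase (above the separate reactants, each as the data set optimised it on its own) was 22.5 kcal/mol too low.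

How do the two sides compare? The calculation gives a reaction energy in electronic energy at B3LYP-D3/TZVP in the gas phase (between the molecules of the two sides, each as the data set optimised it on its own) that comes to -24.7 kcal/mol. And the way back, from the amidine to methane and the cumulated reactant? For that direction the calculation gives a reverse barrier in electronic energy at B3LYP-D3/TZVP in the gas phase (above the product as the data set optimised it on its own) that comes to 99.2 kcal/mol.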